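As drawn in `C=C[N:7]=[N+:2]=[N-:8].N#C[C:9](C#N)=[CH2:5]>>C=C[N:7]1[N:2]=[N:8][C:9](C#N)(C#N)[CH2:5]1`, a vinyl group stands on N7 at one end of the azide, and N8 is the terminal nitrogen at the other end. On the alkene, C9 carries both cyano groups, whereas C5 is a methylene end with no substituent. The product `C=C[N:7]1[CH2:5][C:9](C#N)(C#N)[N:8]=[N:2]1` holds a five-membered ring made up of N7, N2, N8, C9 and C5. The vinyl group stays on N7, and both cyano groups stay on C9. The two new bonds are N7-C5 and N8-C9, and C5-C9 and N2-N7 each drop to a single bond.

As drawn, from left to right, this step is a 1,3-dipolar cycloaddition of an azide to an alkene.

The saddle point and the minima on both sides were optimised at B3LYP-D3(BJ)/def2-SVP, and every other level discussed here is a single point on those geometries. The discussion concerns this one saddle point and ranks none of the levels. Two questions stay open. What does each change of level do to the barrier, and how high is the barrier at each level?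

The setting, unless another is named: electronic energy, B3LYP-D3(BJ)/def2-SVP, the gas phase, with a barrier measured from the separated molecules.

The three other levels carry one functional on three basis sets, and they are taken here basis set by basis set. In the calculation, going from B3LYP-D3(BJ)/def2-SVP to M06-2X/6-31G(d)//B3LYP-D3(BJ)/def2-SVP, in electronic energy in the gas phase, raises the barrier, counted from the separated molecules, by 3.1 kcal/mol. For the second basis set, going from B3LYP-D3(BJ)/def2-SVP to M06-2X/6-311+G(d,p)//B3LYP-D3(BJ)/def2-SVP, in electronic energy in the gas phase, raises the barrier, counted from the separated molecules, by 4.2 kcal/mol. With the third, going from B3LYP-D3(BJ)/def2-SVP to M06-2X/def2-TZVP//B3LYP-D3(BJ)/def2-SVP, in electronic energy in the gas phase, raises the barrier, counted from the separated molecules, by 6.9 kcal/mol.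

The barriers themselves come in the same sequence, beginning with the level of the geometry. The optimised saddle point gives a barrier that comes to 10.7 kcal/mol in electronic energy above the separated molecules at B3LYP-D3(BJ)/def2-SVP in the gas phase. Next comes a barrier that comes to 13.8 kcal/mol in electronic energy above the separated molecules at M06-2X/6-31G(d)//B3LYP-D3(BJ)/def2-SVP in the gas phase. The second single point yields a barrier that comes to 14.9 kcal/mol in electronic energy above the separated molecules at M06-2X/6-311+G(d,p)//B3LYP-D3(BJ)/def2-SVP in the gas phase. The third single point returns a barrier that comes to 17.6 kcal/mol in electronic energy above the separated molecules at M06-2X/def2-TZVP//B3LYP-D3(BJ)/def2-SVP in the gas phase.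

The two ends of the step pose a separate question: what energy lies between the two sides as drawn, at each of these levels? The optimised minima give a reaction energy of -19.0 kcal/mol in electronic energy between the separate, relaxed molecules of the two sides at B3LYP-D3(BJ)/def2-SVP in the gas phase. On the same structures, the first single point yields a reaction energy of -25.8 kcal/mol in electronic energy between the separate, relaxed molecules of the two sides at M06-2X/6-31G(d)//B3LYP-D3(BJ)/def2-SVP in the gas phase. The second brings a reaction energy of -22.7 kcal/mol in electronic energy between the separate, relaxed molecules of the two sides at M06-2X/6-311+G(d,p)//B3LYP-D3(BJ)/def2-SVP in the gas phase. The third closes the series with a reaction energy of -19.5 kcal/mol in electronic energy between the separate, relaxed molecules of the two sides at M06-2X/def2-TZVP//B3LYP-D3(BJ)/def2-SVP in the gas phase.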